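`C1C[O:1][CH:8]([CH3:6])[O:4]1>>C1C[O:1][C-:8]=[O+:4]1.[CH4:6]` Of the three bonds that the drawing makes or unmakes at the acetal carbon and its methyl group, has the bond between the ring's acetal carbon and the methyl carbon come furthest at the transition state?

As drawn, `C1C[O:1][CH:8]([CH3:6])[O:4]1` is a five-membered ring with two oxygen atoms that flank a carbon bearing a hydrogen and a methyl group. It gives `C1C[O:1][C-:8]=[O+:4]1` and methane, `[CH4:6]`. C6-H8 forms, while C8-H8 breaks and C6-C8 breaks. In the calculation, the product end of the path is one complex in which the product molecules lie side by side.

In the order reactant end of the path, transition state, product end, the bonds that change have these Wiberg orders (IAO basis, at B3LYP-D3(BJ)/def2-SVP): C6-H8 0.00, 0.18, 0.98; C8-H8 0.91, 0.74, 0.00; C6-C8 1.01, 0.59, 0.00; C8-O4 0.96, 1.13, 1.34; C8-O1 0.94, 1.13, 1.34. C6-C8 is the bond from the ring's acetal carbon to the methyl carbon, and C6-H8 is the new bond of methane; of the bonds that form or break, C6-C8, which breaks, has come furthest at the transition state, 42% of its change in bond order, and C6-H8, which forms, least, 18%. A synchronicity of 1 would mean that the bonds that form or break (C6-H8, C8-H8 and C6-C8) have all gone through the same share of their change in bond order at the transition state; it is 0.71, and the bonds that only change their order are not counted in it.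

Again reactant end, transition state, product end of the path: the named atoms' IAO charges, at B3LYP-D3(BJ)/def2-SVP, in e: O4 -0.39, -0.31, -0.27; C8 0.29, 0.19, 0.13; H8 0.09, 0.22, 0.14; C6 -0.39, -0.57, -0.54; O1 -0.41, -0.31, -0.27. C6 is the methyl carbon, which leaves the ring as the carbon of methane, and on the way to the transition state C6 has become more negative by 0.18 e: the largest such shift among the named atoms. H8 is the hydrogen drawn on the acetal carbon between the two ring oxygens, and among the named atoms H8 has become more positive by 0.13 e on the way to the transition state, more than any other. Reactant end of the path, transition state, product end: in that order, the sum of the Wiberg orders of the changing bonds that end at one atom: C6 (C6-H8 and C6-C8): 1.01, 0.77, 0.98, the transition state's the lowest of the three; H8 (C6-H8 and C8-H8): 0.91, 0.92, 0.98, all three within 0.10 of each other.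

For this departure of methane from the acetal carbon, the calculation finds a barrier of 85.6 kcal/mol in electronic energy above the minimum at the reactant end of the path at ωB97M-V/def2-TZVP//B3LYP-D3(BJ)/def2-SVP in the gas phase.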